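Question: how high is the barrier when `[O-:3][N+:2]#[C:8]Cl` adds to `C[C:6]1=[CH:9]CCC1=O` to give `C[C@]12C(=O)CC[C@H]1ON=C2Cl`, and what does that number depend on?

Start from the drawn structures. In the first molecule C8 carries a chlorine atom and is triply bonded to N2, which bears a formal positive charge and is joined to the negatively charged O3. In the second molecule C6 carries a methyl group and stands next to the ring carbonyl carbon, while C9 carries one hydrogen atom and a ring methylene group. C8-C6 forms and O3-C9 forms in the same step. C8-N2 drops to a double bond and C6-C9 drops to a single bond. The reacting atoms make a ring of five atoms at the transition state.

The forecaster reasoned that the chlorine atom would make the carbon end of the dipole reactive and keep the barrier down. It expected two features to push the barrier up again: C6 would become a quaternary centre, and the alkene would give up part of its conjugation with the ketone. The forecaster thought that trading a pi bond and a weak dipole for two sigma bonds should release much energy, and it expected the trisubstituted alkene and the fused product to temper that release.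

For the energies, the level is ωB97M-V/def2-TZVP//B3LYP-D3(BJ)/def2-SVP in the gas phase and the energies are given in electronic energy, unless something else is named; a barrier is counted from the separated molecules. The saddle point then stands as an 8.8 kcal/mol barrier in electronic energy above the separated molecules at ωB97M-V/def2-TZVP//B3LYP-D3(BJ)/def2-SVP in the gas phase. On the height of the climb, the blind forecast of 15.0 kcal/mol for the barrier in electronic energy above the separated molecules at ωB97M-V/def2-TZVP//B3LYP-D3(BJ)/def2-SVP in the gas phase was 6.2 kcal/mol too high. The product side is fixed by a reaction energy of -55.4 kcal/mol in electronic energy between the separate, relaxed molecules of the two sides at ωB97M-V/def2-TZVP//B3LYP-D3(BJ)/def2-SVP in the gas phase. The blind forecast of -40.0 kcal/mol for the reaction energy in electronic energy between the separate, relaxed molecules of the two sides at ωB97M-V/def2-TZVP//B3LYP-D3(BJ)/def2-SVP in the gas phase was 15.4 kcal/mol too high.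

Now the starting point of the count. The two partners can form a complex on the way to the saddle point, and from there the calculation finds a 14.7 kcal/mol barrier in electronic energy above the complex of the two partners at ωB97M-V/def2-TZVP//B3LYP-D3(BJ)/def2-SVP in the gas phase. At the level of the geometry itself, counted from the complex of the two partners the barrier in electronic energy at B3LYP-D3(BJ)/def2-SVP in the gas phase is 7.7 kcal/mol higher than counted from the separated molecules. The depth of the complex is no sharp number here: in a double-zeta basis close partners borrow each other's basis functions, and that lowers both the complex and the transition state by a few kcal/mol against the separated molecules.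

Next the level of theory, on unchanged geometries: with the saddle point and the minima on both sides kept as optimised at B3LYP-D3(BJ)/def2-SVP, the barrier in electronic energy above the separated molecules in the gas phase comes to 3.7 kcal/mol at B3LYP-D3(BJ)/def2-SVP, 12.3 kcal/mol at M06-2X/def2-TZVP, 8.5 kcal/mol at ωB97X-D/6-311+G(d,p), 8.4 kcal/mol at ωB97X-D/def2-SVP and 8.8 kcal/mol at ωB97M-V/def2-TZVP. Stated as shifts, set against B3LYP-D3(BJ)/def2-SVP, M06-2X/def2-TZVP//B3LYP-D3(BJ)/def2-SVP raises the barrier, counted from the separated molecules, by 8.7 kcal/mol, both in electronic energy in the gas phase. For the next functional, set against B3LYP-D3(BJ)/def2-SVP, ωB97X-D/6-311+G(d,p)//B3LYP-D3(BJ)/def2-SVP raises the barrier, counted from the separated molecules, by 4.8 kcal/mol, both in electronic energy in the gas phase, and set against B3LYP-D3(BJ)/def2-SVP, ωB97X-D/def2-SVP//B3LYP-D3(BJ)/def2-SVP raises the barrier, counted from the separated molecules, by 4.7 kcal/mol, both in electronic energy in the gas phase.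

The medium comes at the end. For acetonitrile, going from the gas phase to a conductor-like polarizable continuum model of acetonitrile at B3LYP-D3(BJ)/def2-SVP, in electronic energy, raises the barrier, counted from the separated molecules, by 2.1 kcal/mol, and going from the gas phase to the SMD (solvation model based on density) continuum model of acetonitrile at B3LYP-D3(BJ)/def2-SVP, in electronic energy, raises the barrier, counted from the separated molecules, by 1.6 kcal/mol. For toluene, going from the gas phase to a conductor-like polarizable continuum model of toluene at B3LYP-D3(BJ)/def2-SVP, in electronic energy, raises the barrier, counted from the separated molecules, by 1.1 kcal/mol, and going from the gas phase to the SMD (solvation model based on density) continuum model of toluene at B3LYP-D3(BJ)/def2-SVP, in electronic energy, raises the barrier, counted from the separated molecules, by 1.5 kcal/mol.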